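We begin at the reactant end of the path, with the two partners as they are drawn, and here is the reaction: `CC[C:5]#[N+:4][CH2-:2].COc1ccc([C:8]#[CH:6])cc1>>CC[C:5]1=[N:4][CH2:2][C:8](c2ccc(OC)cc2)=[CH:6]1`. The step drawn here, read from left to right, is a 1,3-dipolar cycloaddition of a nitrile ylide to an alkyne.

Read the left side with me. In one partner, `[CH2-:2][N+:4]#[C:5]CC`, C5 carries an ethyl group and is joined by a triple bond to N4. N4 bears a formal positive charge and is joined to C2, a methylene end with a formal negative charge. In the other partner, `[CH:6]#[C:8]c1ccc(OC)cc1`, C6 is the terminal alkyne carbon and keeps its hydrogen, while C8 carries a benzene ring with a methoxy group in the para position.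

Now read the right side. You find `CC[C:5]1=[N:4][CH2:2][C:8](c2ccc(OC)cc2)=[CH:6]1`, and it holds a five-membered ring. Which bonds must form? Two bonds form, C5-C6 and C2-C8. C6-C8 is drawn triple on the left and double on the right, and the carbon-nitrogen bond next to the ethyl group is drawn the same way. The ethyl group stays on C5, and the ring with its methoxy group stays on C8.

For numbers we need a convention. The level is B3LYP-D3(BJ)/def2-SVP in the gas phase and the energies are given in electronic energy, unless something else is named; a barrier is counted from the complex of the two partners. For the bonds, the bond orders are of Wiberg's kind, in the IAO basis and the charges are IAO charges.

Now keep your eye on the pairs C5 with C6 and C2 with C8. 3% into the stretch of the path in which the bonds change, the electronic energy at B3LYP-D3(BJ)/def2-SVP in the gas phase stands at 7.4 kcal/mol above the complex of the two partners; C5-C6 is 2.62 Å long (bond order 0.08), C2-C8 is 2.93 Å long (0.05).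

Where does the transition state lie? The transition state comes at 28% of the stretch of the path in which the bonds change. How high does the path stand there? That saddle point carries a 10.0 kcal/mol barrier in electronic energy above the complex of the two partners at B3LYP-D3(BJ)/def2-SVP in the gas phase. Right beside it stands a 12.3 kcal/mol barrier in electronic energy above the complex of the two partners at ωB97M-V/def2-TZVP//B3LYP-D3(BJ)/def2-SVP in the gas phase.

And how far have the bond changes come at that saddle point? Judged by how far the bond changes have come at the transition state, 18% on average (under 40% early, over 60% late), the transition state is early; the per cent of the stretch says where it lies on the way, which is another measure.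

Do C5-C6 and C2-C8 change together or one after the other? Along the path C5-C6 and C2-C8 change together. Along the path the bonds change in one stage. Where does each of the two reach its midpoint? C5-C6 is half changed at 51% of the stretch of the path in which the bonds change, and C2-C8 is half changed at 55% of that stretch.

Look once more at C5-C6 and C2-C8, the two new bonds. 49% into the stretch of the path in which the bonds change, the electronic energy at B3LYP-D3(BJ)/def2-SVP in the gas phase stands at 3.2 kcal/mol above the complex of the two partners; C5-C6 is 2.13 Å long (bond order 0.53), C2-C8 is 2.31 Å long (0.42). The point at 49% of that stretch is not the path's end: its energy stands 93.3 kcal/mol above the minimum at the product end of the path. The calculation gives a reaction energy in electronic energy between the minima at the two ends of the path at B3LYP-D3(BJ)/def2-SVP in the gas phase that comes to -90.1 kcal/mol.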